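Bonds to make and break in `c1cncc(/[N:2]=[CH:4]/[C:3]2=[C:6]([CH3:8])CCC2)c1>>c1cncc([NH:2]/[CH:4]=[C:3]2/CCC[C:6]2=[CH2:8])c1`: H8-N2 forms and H8-C8 breaks. As drawn, from left to right, this step is a [1,5] sigmatropic shift of hydrogen from a methyl group, cis to the imine carbon and facing the lone pair of nitrogen, to the nitrogen of a 1-azadiene, giving a dienamine. Notes on the reactant, atom by atom. N2 carries a pyridine ring, attached at the carbon next but one to the ring nitrogen, and has its double bond to C4. C4 bears one hydrogen and is joined to C3. C3 belongs to a cyclopentene, and its double bond to C6 lies inside that five-membered ring. C6 carries the methyl carbon C8, which holds H8 and two further hydrogens. Three methylene groups complete the ring between C3 and C6. The chain linking the two ends of the shift is five heavy atoms long: C8, C6, C3, C4, N2. Along it, C4-N2 drops to a single bond, C3-C4 rises to a double bond, C6-C3 drops to a single bond and C8-C6 rises to a double bond. In the product, `[CH2:8]=[C:6]1CCC/[C:3]1=[CH:4]/[NH:2]c1cccnc1`, N2 bears the former H8, the pyridine ring and C4, and C8 is a terminal methylene on the five-membered ring. Geometries from B3LYP-D3(BJ)/def2-SVP; on them electronic energies in the gas phase, barriers from the reactant at its lowest located minimum. At M06-2X/def2-TZVP this step's barrier is 33.3 kcal/mol, at ωB97M-V/def2-TZVP 33.8 kcal/mol: a move by +0.5 kcal/mol. The moves of 193 steps computed alike in its class have the median +0.5 kcal/mol; eight of ten of those steps lie between +0.2 kcal/mol and +0.8 kcal/mol: this step lies inside that span. The ωB97M-V/def2-TZVP barrier of a next step computed alike is estimated from its M06-2X/def2-TZVP barrier by adding the class's median, and 0.3 kcal/mol is the allowance: of the steps counted, eight of ten or more bear that out. Two distances for this step: 0.5 kcal/mol between its barriers at M06-2X/def2-TZVP and at ωB97M-V/def2-TZVP as they stand, 0.0 kcal/mol once the median is added (33.8 kcal/mol): the latter is within the allowance. This step is one of the 193 steps counted.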